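`F[C:6]([CH:1]=[CH2:7])=[CH2:8].Brc1ccc(C[CH:4]=[O:5])cc1`

Which groups sit at the reacting atoms? A fluorine sits on C6, which bears the methylene end C8 and is joined to C1; C1 in turn bears the methylene end C7. The aldehyde carbon C4 carries the oxygen O5 and a methylene group that leads to a bromophenyl ring. Drawn out, the step is `F[C:6]([CH:1]=[CH2:7])=[CH2:8].Brc1ccc(C[CH:4]=[O:5])cc1>>F[C:6]1=[CH:1][CH2:7][C@@H:4](Cc2ccc(Br)cc2)[O:5][CH2:8]1`. The step drawn here, read from left to right, is a hetero-Diels-Alder reaction of a diene with a heterodienophile.

Which bonds change? C7-C4 and C8-O5 form as new bonds. C1-C6 rises to a double bond, while C7-C1, C6-C8 and C4-O5 each drop to a single bond. At the transition state the reacting atoms form a ring of six atoms, and the shape is endo.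

What would one expect from these structures? The forecaster reasoned that an aldehyde without an acid to activate it would be a poor partner for a diene. It thought the fluorine on C6 would do little to ease the step. The forecaster expected a barrier above that of an all-carbon case because a carbon-oxygen pi bond should be stronger. For the overall energy, the forecaster reasoned that trading two pi bonds for two new sigma bonds would be clearly downhill. It expected the gain to be less than in an all-carbon case because the carbonyl pi bond should be strong.

How high is the saddle point? Here the level is ωB97M-V/def2-TZVP//B3LYP-D3(BJ)/def2-SVP in the gas phase, energies are told in electronic energy and a barrier is measured from the separated molecules, save where something else is named. The calculation gives a barrier of 27.3 kcal/mol at ωB97M-V/def2-TZVP//B3LYP-D3(BJ)/def2-SVP in the gas phase, in electronic energy, above the separated molecules. The blind forecast of 29.0 kcal/mol for the barrier in electronic energy above the separated molecules at ωB97M-V/def2-TZVP//B3LYP-D3(BJ)/def2-SVP in the gas phase came out 1.7 kcal/mol too high, which counts as a hit.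

What happens to that number as the kind of energy changes? Zero-point energy comes first, with a barrier of 29.4 kcal/mol at ωB97M-V/def2-TZVP//B3LYP-D3(BJ)/def2-SVP in the gas phase, in electronic energy with zero-point energy, above the separated molecules. Next comes a barrier of 28.3 kcal/mol at ωB97M-V/def2-TZVP//B3LYP-D3(BJ)/def2-SVP in the gas phase, in enthalpy, above the separated molecules. Free energy then stands at a barrier of 44.2 kcal/mol at ωB97M-V/def2-TZVP//B3LYP-D3(BJ)/def2-SVP in the gas phase, in free energy (harmonic, 1 atm), above the separated molecules. A different treatment of the low modes gives a barrier of 44.3 kcal/mol at ωB97M-V/def2-TZVP//B3LYP-D3(BJ)/def2-SVP in the gas phase, in free energy (low modes after Grimme, 1 atm), above the separated molecules.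

A standard state for dissolved molecules fixes the concentration at which each is counted, in place of the pressure used for a gas. The change of standard state gives a barrier of 42.3 kcal/mol at ωB97M-V/def2-TZVP//B3LYP-D3(BJ)/def2-SVP in the gas phase, in free energy (harmonic, 1 M), above the separated molecules. With both changes in place comes a barrier of 42.4 kcal/mol at ωB97M-V/def2-TZVP//B3LYP-D3(BJ)/def2-SVP in the gas phase, in free energy (low modes after Grimme, 1 M), above the separated molecules.

How does the number depend on the method, with the geometries kept? The barrier in electronic energy above the separated molecules in the gas phase, always with the saddle point and the minima on both sides as optimised at B3LYP-D3(BJ)/def2-SVP, comes to 19.7 kcal/mol at B3LYP-D3(BJ)/def2-SVP, 25.1 kcal/mol at B3LYP-D3(BJ)/def2-TZVP, 23.0 kcal/mol at M06-2X/6-31G(d), 27.6 kcal/mol at M06-2X/def2-TZVP and 27.3 kcal/mol at ωB97M-V/def2-TZVP. Set against the level of the geometries, in electronic energy in the gas phase, the change from B3LYP-D3(BJ)/def2-SVP to B3LYP-D3(BJ)/def2-TZVP//B3LYP-D3(BJ)/def2-SVP raises the barrier, counted from the separated molecules, by 5.4 kcal/mol. A second comparison says that in electronic energy in the gas phase, the change from B3LYP-D3(BJ)/def2-SVP to M06-2X/6-31G(d)//B3LYP-D3(BJ)/def2-SVP raises the barrier, counted from the separated molecules, by 3.3 kcal/mol. Likewise, in electronic energy in the gas phase, the change from B3LYP-D3(BJ)/def2-SVP to M06-2X/def2-TZVP//B3LYP-D3(BJ)/def2-SVP raises the barrier, counted from the separated molecules, by 7.9 kcal/mol.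

Where does the step lead? The path ends on a -18.0 kcal/mol reaction energy at ωB97M-V/def2-TZVP//B3LYP-D3(BJ)/def2-SVP in the gas phase, in electronic energy, between the minima at the two ends of the path. The geometry's own level returns a -16.7 kcal/mol reaction energy at B3LYP-D3(BJ)/def2-SVP in the gas phase, in electronic energy, between the minima at the two ends of the path. The two sides also carry a -27.4 kcal/mol reaction energy at ωB97M-V/def2-TZVP//B3LYP-D3(BJ)/def2-SVP in the gas phase, in electronic energy, between the separate, relaxed molecules of the two sides. The blind forecast of -22.0 kcal/mol for the reaction energy in electronic energy between the separate, relaxed molecules of the two sides at ωB97M-V/def2-TZVP//B3LYP-D3(BJ)/def2-SVP in the gas phase came out 5.4 kcal/mol too high.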